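`C/[N+:6]([CH2-:2])=[CH:3]/C#N.N#C[C:8]#[CH:7]>>C[N:6]1[CH2:2][CH:7]=[C:8](C#N)[C@H:3]1C#N`

`C/[N+:6]([CH2-:2])=[CH:3]/C#N.C[Si](C)(C)[C:8]#[CH:7]>>C[Si](C)(C)[C:8]1=[CH:7][CH2:2][N:6](C)[C@@H:3]1C#N`

One class holds both reactions shown: taken from left to right as drawn, either one is a 1,3-dipolar cycloaddition of an azomethine ylide to an alkyne.

The cyano member and the trimethylsilyl member start from one ylide on the left-hand side, `[CH2-:2]/[N+:6](C)=[CH:3]\C#N`: its nitrogen N6 carries a methyl group and a formal positive charge, the methylene carbon C2 carries a formal negative charge, and C3, which bears a cyano group, is joined to N6 by a double bond. Beside it stands a terminal alkyne, with a hydrogen on C7 and the varied group on C8. Each right-hand side is one neutral molecule with a five-membered ring that contains one nitrogen atom. Two bonds stand there that the left-hand side lacks, C3-C8 and C2-C7, in both members. The triple bond C8-C7 drops to a double bond inside the ring. No link between two atoms is gone outright: the double bond from nitrogen to C3 has become a single bond, and the formal charges have disappeared. The one group changed is the substituent on C8: a cyano group in the cyano member, a trimethylsilyl group in the trimethylsilyl member. On the left-hand side it sits on an alkyne carbon; on the right-hand side it sits on the ring carbon joined to C3 and doubly bonded to C7, directly on an atom whose bonds change.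

What is compared throughout is the electronic reaction energy at B3LYP-D3(BJ)/def2-SVP; for both members the reaction energy is taken between the separate, relaxed molecules of the two sides, right-hand side less left-hand side; lower means more negative or less positive, and a lower member is named only where the two differ by more than 1.0 kcal/mol; the four numbers rest on the structures optimised in the gas phase.

In the gas phase the reaction energy of the cyano member is -72.5 kcal/mol and that of the trimethylsilyl member -68.1 kcal/mol; the two differ by 4.4 kcal/mol, with the cyano member the lower.

For the reaction energy in a conductor-like polarizable continuum model of acetonitrile the calculation returns -68.3 kcal/mol for the cyano member and -61.5 kcal/mol for the trimethylsilyl member: the cyano member is lower in reaction energy by 6.8 kcal/mol.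

Run the trimethylsilyl member's reaction forwards and the cyano member's backwards, on paper: the energy of that exchange is the trimethylsilyl member's reaction energy less the cyano member's.

The shifts from the gas phase to the conductor-like model of acetonitrile are +4.2 kcal/mol (the cyano member) and +6.6 kcal/mol (the trimethylsilyl member); the difference was +4.4 kcal/mol and becomes +6.8 kcal/mol: a change of 2.4 kcal/mol.

For this class the count runs over 545 pairs, which draw on 374 reactions: a reaction energy shifts by 4.2 kcal/mol in the median, a difference by 0.8 kcal/mol (sizes only); eight in ten differences change by 1.5 kcal/mol at most; of 468 pairs with a lower member in the gas phase, that member is still the lower in the conductor-like model of acetonitrile in 444, the other one in none, and the call is too close in 24; this pair was itself counted.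

On a further pair from this class, estimate the difference in the conductor-like model of acetonitrile by the one in the gas phase; eight times out of ten the two lie within 1.5 kcal/mol; the ranking is kept in 444 of 468 ranked pairs; for a single reaction energy the median shift is 4.2 kcal/mol, two times the difference's 0.8 kcal/mol or more; the accuracy of the continuum model is not what these counts test.

The rule, applied to this pair, misses by 2.4 kcal/mol, outside the 1.5 kcal/mol allowed; the cyano member stays the lower member, in the gas phase and in the conductor-like model of acetonitrile.

How often such an estimate holds was counted on some computed cases of the class; for further cases it may hold less often.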